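What could the forecaster see? It had the structures, the bonds that change, and the question asked. What it lacked was any number from the calculation. The step as drawn is `Fc1cccc(c1Cc1nc(Nc2ccc(C#N)cc2)n[c:7]([Cl:8])c1)F.C[S-:4]>>c1ccc(c(Cc2c[c:7](nc(n2)Nc2ccc(cc2)C#N)[S:4]C)c1F)F.[Cl-:8]`. As drawn, the step is an attack of an anion at an aromatic carbon that carries a halogen. The substrate holds a six-membered ring with two nitrogen atoms. C7 belongs to that ring and bears Cl8. S4 carries the negative charge of the methanethiolate. In the product S4 is bonded to C7, and Cl8 has left as chloride: C7-S4 forms and C7-Cl8 breaks.

What has to be known? Three things: the barrier and the two lengths at the saddle point. The forecaster reasoned that the ring nitrogens would carry the incoming negative charge. The forecaster judged that C7 would be electrophilic but not exceptionally so. The forecaster reasoned that both bonds should be partly changed at the saddle point. The forecaster expected C7-Cl8 to be moderately stretched beyond its normal length. The forecaster expected C7-S4 to be longer than its final length. The forecaster argued that large, polarisable sulfur and a strongly exothermic event should favour a somewhat early position. The forecaster pictured the two partners as firmly bound to each other before the attack. The forecaster expected part of that binding to be lost on moving to C7.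

Before any number is weighed, what kind of number is it? The neural network potential OrbMol v2 yielded both energies and geometries. Gas-phase electronic energy is meant, measured from the two partners' complex, except where stated.

What is the barrier? The computation yields a 5.8 kcal/mol barrier. The blind guess of 11.0 kcal/mol for the barrier turned out 5.2 kcal/mol too high. And the products? Next comes a reaction energy of -32.8 kcal/mol, between the path's two minima, where the products lie together as one complex. One starting conformer stands behind the barrier.

What has happened to the charge at the saddle point? Charges and Wiberg bond orders are from GFN2-xTB. The substrate has taken up charge at the saddle point. The methanethiolate has given up charge at the transition state.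

Now the new bond, which needs two pictures to be judged. For reference there is a C7-S4 distance of 1.76 Å at the product end. Beside it stands a C7-S4 distance of 2.67 Å in the transition structure. The guess of 2.22 Å for C7-S4 turned out 0.45 Å too short. The same picture carries a C7-S4 bond order of 0.26.

What of the bond that breaks? One picture gives C7-Cl8 at 1.74 Å at the path's start. The other gives a C7-Cl8 bond order of 0.94 in the transition state and a C7-Cl8 distance of 1.75 Å in the transition state. The forecast of 1.95 Å for C7-Cl8 proved 0.20 Å too long. The potential imitates ωB97M-V in def2-TZVPD. The energy of the saddle point was lowered by three tenths of a kcal/mol, a shift fitted to DFT on related steps.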